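Trust nothing yet; read the drawing: `C[C:1]#[N+:8][N-:6]c1ccccc1.CS[C:7]#[CH:2]>>CS[c:7]1[n:6](-c2ccccc2)[n:8][c:1](C)[cH:2]1`. On the left, C1 carries a methyl group and is drawn with a triple bond to N8. N8 bears a formal positive charge and is joined to N6, which bears a formal negative charge and a phenyl ring. In the other reactant, C2 and C7 are joined by a triple bond; C7 carries a methylthio group, and C2 carries a hydrogen. The product holds a ring of five atoms. Its members are C1, C2, C7, N6 and N8, with the methyl group on C1, the phenyl ring on N6 and the methylthio group on C7.

The step drawn here, read from left to right, is a 1,3-dipolar cycloaddition of a nitrile imine to an alkyne.

Two bonds form: C1-C2 and N6-C7. C1 joins the carbon that bears the hydrogen, and N6 joins the carbon that bears sulfur. The drawing leaves three things open: the height of the climb, the place of its top on the path, and the order in which the two bonds change.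

Any number needs its terms stated: unless the sentence names something else, read every energy as electronic energy at B3LYP-D3(BJ)/def2-SVP in the gas phase and every barrier as measured from the complex of the two partners. For the bonds, the charges are IAO charges and the bond orders are of Wiberg's kind, in the IAO basis.

How far apart do C1 and C2 stand, and N6 and C7, near the start? Once 1% of the stretch of the path in which the bonds change lies behind, the electronic energy at B3LYP-D3(BJ)/def2-SVP in the gas phase has come to 4.5 kcal/mol above the complex of the two partners; C1-C2 measures 2.50 Å (bond order 0.09), N6-C7 measures 2.76 Å (0.06).

Where does the transition state lie? The transition state lies at 14% of the stretch of the path in which the bonds change.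

How high is it, then? The calculation puts the climb at a barrier of 6.0 kcal/mol above the complex of the two partners, in electronic energy at B3LYP-D3(BJ)/def2-SVP in the gas phase. Set beside it stands a barrier of 8.6 kcal/mol above the complex of the two partners, in electronic energy at ωB97M-V/def2-TZVP//B3LYP-D3(BJ)/def2-SVP in the gas phase.

How far have the two forming bonds come there? At the transition state the two forming bonds stand, on average, at 13% of their change in bond order; under 40% counts as early and over 60% as late, so it is early; the per cent of the stretch measures something else, the place on the way.

Now look again at C1-C2 and N6-C7: what do they show at the middle of the stretch? Once 50% of the stretch of the path in which the bonds change lies behind, the electronic energy at B3LYP-D3(BJ)/def2-SVP in the gas phase has come to 21.1 kcal/mol below the complex of the two partners; C1-C2 measures 1.56 Å (bond order 0.97), N6-C7 measures 2.34 Å (0.46).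

Even then, from the point at 50% of that stretch the energy has 79.7 kcal/mol yet to fall to the minimum at the product end of the path. The calculation sets the whole step at a -100.8 kcal/mol reaction energy between the minima at the two ends of the path, in electronic energy at B3LYP-D3(BJ)/def2-SVP in the gas phase.

Did the two new bonds change together, or one after the other? Along the path N6-C7 lags behind C1-C2.

At which places on the path does each bond reach the middle of its change? C1-C2 reaches half of its change at 33% of the stretch of the path in which the bonds change, and N6-C7 reaches half of its change at 63% of that stretch.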